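How does `CC(=O)[CH:3]=[N+:4]=[N-:9].CC[N:8]=[C:2](C)C>>CC[N:8]1[N:9]=[N:4][C@H:3](C(C)=O)[C:2]1(C)C` run, and how high is its barrier?

Start with what the drawing demands. Two bonds have to form, C3-C2 and N9-N8, and none breaks outright. C3-N4 drops to a single bond, and C2-N8 drops to a single bond. As drawn, from left to right, this step is a 1,3-dipolar cycloaddition of a diazo compound to an imine. Partner A is `CC(=O)[CH:3]=[N+:4]=[N-:9]`, which bears C3, N4 and N9, and partner B is `CC[N:8]=[C:2](C)C`, which bears C2 and N8.

Now look at what sits on the reacting atoms. C3 carries one hydrogen and a carbonyl group that bears a methyl group. C2 carries two methyl groups, and N8 carries an ethyl group. The new ring of the product holds five atoms: N8, N9, N4, C3 and C2.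

How long are the two new bonds at the transition state, and how far have they come? The optimised structure has 2.09 Å for C3-C2 and 2.03 Å for N9-N8 at the transition state. For comparison, the ring has a C3-C2 distance of 1.56 Å at the product end of the path and an N9-N8 distance of 1.35 Å. By bond order is meant the Wiberg bond order in the IAO basis, by charge the IAO charge, at B3LYP-D3(BJ)/def2-SVP. The bond order of C3-C2 at the transition state, 0.44, and that of N9-N8, 0.43, are about the same. C3-C2 stands at 47% of its change in bond order at the transition state, and N9-N8 stands at 36% of its change in bond order. For the two bonds that end up single, the saddle point has a C3-N4 bond order of 1.12 and a C2-N8 bond order of 1.42. Where does that place the saddle point on the path? The transition state is central, and the path has a single stage.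

How high is the climb? Unless something else is named, barriers are counted from the complex of the two partners and given in electronic energy, in the gas phase, at ωB97M-V/def2-TZVP//B3LYP-D3(BJ)/def2-SVP. The calculation gives a 31.6 kcal/mol barrier at ωB97M-V/def2-TZVP//B3LYP-D3(BJ)/def2-SVP in the gas phase, in electronic energy, above the complex of the two partners.

What does it take to bend each partner into shape, and what comes back once they interact? The 31.3 kcal/mol of electronic energy to distort partner A, the 13.7 kcal/mol of electronic energy to distort partner B and the electronic interaction energy of -23.6 kcal/mol between them add up to the barrier of 21.4 kcal/mol in electronic energy above the separated molecules at B3LYP-D3(BJ)/def2-SVP in the gas phase.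

Which pair of frontier orbitals lies closer? The gap from the HOMO of partner A to the LUMO of partner B at B3LYP-D3(BJ)/def2-SVP, 7.0 eV, is larger than the gap from the HOMO of partner B to the LUMO of partner A at B3LYP-D3(BJ)/def2-SVP, 4.2 eV.

Where does the step end? The ring closes with a reaction energy of -15.3 kcal/mol at ωB97M-V/def2-TZVP//B3LYP-D3(BJ)/def2-SVP in the gas phase, in electronic energy, between the minima at the two ends of the path.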